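Start with what the drawings show; everything beyond them has to be earned. One reaction is `O=[C:2]=[CH2:1].c1csc([C:9]#[CH:4])c1>>O=[C:2]1[CH2:1][CH:4]=[C:9]1c1cccs1`, the other `O=[C:2]=[CH2:1].N#C[C:9]#[CH:4]>>N#C[C:9]1=[CH:4][CH2:1][C:2]1=O`. Both begin from `[CH2:1]=[C:2]=O` and a terminal triple bond, and each product as drawn holds a four-membered ring. Two bonds form in each reaction: C1-C4 and C2-C9. The drawing also shows that C1-C2 drops to a single bond and C4-C9 to a double bond.

The one difference is the group on C9: a 2-thienyl ring in one member, a cyano group in the other. That group sits directly on a reacting atom, C9, the atom where C2-C9 forms. C4, at the other end of the triple bond, carries a hydrogen, and C1-C4 forms there.

Three things have to be known before anything can be claimed. What does the change of group do to the barrier? Does it touch only the bond at C9, or C1-C4 as well? And how evenly do the two bonds form in each member?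

A barrier needs a convention before it means anything: energies are given in electronic energy at ωB97M-V/def2-TZVP//B3LYP-D3(BJ)/def2-SVP in the gas phase, unless something else is named, and a barrier is counted from the separated molecules. In the calculation, from the cyano member to the 2-thienyl member the barrier in electronic energy above the separated molecules at ωB97M-V/def2-TZVP//B3LYP-D3(BJ)/def2-SVP in the gas phase goes down by 3.2 kcal/mol, from 34.8 kcal/mol to 31.6 kcal/mol.

That is one number for a whole step. The bonds have to be inspected one at a time at each transition state, and for that a measure is needed: the bond orders are of Wiberg's kind, in the IAO basis, at B3LYP-D3(BJ)/def2-SVP.

The group stands on C9. The bond to ask about next is C2-C9. How far has it come in each member? The calculation finds that the share of its change in bond order that C2-C9 has made at the transition state of the cyano member, 31%, is smaller than that at the transition state of the 2-thienyl member, 57%. And what of C1-C4, at the other end of the triple bond? Here the share of its change in bond order that C1-C4 has made at the transition state of the cyano member, 37%, is larger than that at the transition state of the 2-thienyl member, 28%. Inside the 2-thienyl member the two bonds can be ranked: at the transition state of the 2-thienyl member, C1-C4 is less advanced than C2-C9.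

How evenly do the two bonds change? As computed, the synchronicity at the transition state of the 2-thienyl member, 0.66, is smaller than that at the transition state of the cyano member, 0.92. And the pair as a whole? The mean share of their change in bond order that the two forming bonds have made at the transition state of the cyano member, 34%, is smaller than that at the transition state of the 2-thienyl member, 43%. Where on the path does each saddle point stand? The transition state of the cyano member is early, and the transition state of the 2-thienyl member is central.

Another check concerns where each step ends: how do the two reaction energies compare? The reaction energy in electronic energy between the separate, relaxed molecules of the two sides at ωB97M-V/def2-TZVP//B3LYP-D3(BJ)/def2-SVP in the gas phase for the cyano member, -38.9 kcal/mol, and that for the 2-thienyl member, -39.8 kcal/mol, are about the same. And the barriers at the level of the geometries, taken alone? The barrier in electronic energy above the separated molecules at B3LYP-D3(BJ)/def2-SVP in the gas phase for the cyano member, 30.6 kcal/mol, is higher than that for the 2-thienyl member, 25.6 kcal/mol.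

Does the barrier go along with the share of change that C2-C9 has made?

In this pair the lower barrier in electronic energy above the separated molecules at ωB97M-V/def2-TZVP//B3LYP-D3(BJ)/def2-SVP in the gas phase goes with the larger share of its change in bond order that C2-C9 has made at the transition state.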